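`C[N:8]=[N+:4]=[N-:6].CN(C)[C:9]#[C:3]C`

A methyl group sits on N8 of the azide, a dimethylamino group on C9 of the alkyne and a second methyl group on C3 in `C[N:8]=[N+:4]=[N-:6].CN(C)[C:9]#[C:3]C>>CN(C)[c:9]1[n:6][n:4][n:8](C)[c:3]1C`. As drawn, from left to right, this step is a 1,3-dipolar cycloaddition of an azide to an alkyne. The azide `C[N:8]=[N+:4]=[N-:6]` is a chain of three nitrogens: N8 is doubly bonded to the central N4, which carries the formal positive charge, and the terminal N6 carries the formal negative charge. In the alkyne `CN(C)[C:9]#[C:3]C`, a triple bond joins C9 and C3, and each of these carbons has one substituent. Two bonds form between the two molecules: N8-C3 links the substituted end of the azide to the methyl-bearing carbon, and N6-C9 links the terminal nitrogen to the carbon with the dimethylamino group. The product `CN(C)[c:9]1[n:6][n:4][n:8](C)[c:3]1C` holds a new five-membered ring of three adjacent nitrogens and two adjacent carbons, in which N8 bears C3 beside its methyl group and N6 bears C9; C3-C9 is a ring bond in place of the triple bond. On geometries from B3LYP-D3(BJ)/def2-SVP throughout: electronic energies in the gas phase, with barriers from the complex of the two partners. This step's barrier is 25.8 kcal/mol at B3LYP/def2-SVP and 24.5 kcal/mol at B3LYP-D3(BJ)/def2-SVP: it moves by -1.3 kcal/mol. In its class 93 steps are computed alike, median move -1.0 kcal/mol; eight of ten moves range from -1.9 kcal/mol to +0.4 kcal/mol: this step lies inside that span. The median move of the class, -1.0 kcal/mol, falls short of the allowance in size, so the allowance weighs more; for a next step computed alike, put the B3LYP-D3(BJ)/def2-SVP barrier at the B3LYP/def2-SVP barrier plus the class's median, allowance 1.4 kcal/mol: in eight of ten cases or more a counted step stayed within the allowance. If nothing is added, this step's barrier at B3LYP/def2-SVP is 1.3 kcal/mol off the one at B3LYP-D3(BJ)/def2-SVP; once the median is added the distance is 0.3 kcal/mol (the sum: 24.8 kcal/mol): within the allowance. This step is one of the 93 steps counted.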